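We begin with the bonds that form and break, and we put the whole step on the board: `[Au+:4]<-1(<-[C:3](#[C:2]1c1c(nc(n([C@H]2CC[C@H](O2)CO)c1)=S)[NH2:5])C)<-[P:1](C1CCCCC1)(c1c(cccc1)-c1c(OC)cccc1OC)C1CCCCC1>>[Au:4]([C:2]1c2cn([C@H]3CC[C@H](O3)CO)c(=S)nc2[NH2+:5][C:3]=1C)<-[P:1](C1CCCCC1)(C1CCCCC1)c1c(cccc1)-c1c(cccc1OC)OC`. As the drawing has it, C3-N5 forms, and Au4-C3 breaks. The step is the closure of a five-membered ring by a neighbouring heteroatom on a gold-bound alkyne. Reading the start, we see Au4 sitting side-on on the alkyne C2-C3 and held by P1 as well, with the pyrimidine-thione ring on C2, a methyl group on C3, and N5 as the amino group on the neighbouring ring carbon. Energies and coordinates were taken from the neural network potential OrbMol v2. At the start Au4 bears a dimethoxybiphenylyl dicyclohexylphosphine. The complex holds a single positive charge overall, and no counterion was included.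

The forecaster was given the structures, the type of step, the method and a remark on the start, and no number. The forecaster placed the metal leaning a little towards C2 at the start, with the aryl ring on C2 donating and the methyl on C3 offering little, and it had the closure slide the metal fully onto C2 as a sigma vinyl bond while C3 took up N5. It read the electron-rich phosphine as making the gold a soft, moderately electrophilic centre, with the flanking dimethoxyaryl ring doing little to the local geometry. The main difficulty, in its view, lay with N5, whose lone pair was shared into the ring and had to twist out of that conjugation to attack, while the nearly linear alkyne had to bend a long way; it therefore set the barrier above that of a simple aliphatic amine. It weighed the new bond from carbon to nitrogen and the strong vinyl bond to gold against a very acidic ammonium beside an electron-poor ring, and with nothing in the gas phase to take that proton it called the step slightly uphill. The forecaster reasoned that an uphill step implied a late saddle point, with C3-N5 fairly short and Au4-C3 clearly stretched as the metal slipped towards C2.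

Now we walk along the computed path atom by atom, starting with the new bond. C3-N5 moves from 2.19 Å at the top to 1.52 Å at the finish. On C3-N5 in the transition state the forecaster named 1.88 Å, which is 0.31 Å too short. Next we follow the bond that goes. Au4-C3 is 2.28 Å at the outset, 2.79 Å at the top and 3.06 Å at the finish. For Au4-C3 at the saddle the forecast was 2.80 Å, 0.01 Å too long. Then we turn to the atoms around C2. The angle Au4-C2-C3 passes from 74° at the outset to 109° at the top and to 127° at the finish. At the top Au4-C2 is 2.10 Å; it is 2.29 Å at the outset and 2.06 Å at the finish. At the outset C2-C3 is 1.23 Å, at the top 1.27 Å, at the finish 1.34 Å. The angle P1-Au4-C2 is 174° at the top and 175° at the finish. At the finish the drawing has N5 as an ammonium in a new ring with C3, C2 and the pyrimidine carbons, and Au4 sits on C2 and P1.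

We now put energies on the board. OrbMol v2 approximates ωB97M-V/def2-TZVPD, and a small network trained at that level on like steps corrected the electronic energies. The electronic energies hold no zero-point energy. Gas-phase electronic energy is meant, measured from the first minimum, unless said otherwise. The first entry we write is a climb of 23.0 kcal/mol in electronic energy to the saddle point. The barrier is that of one starting conformer. The guess of 21.0 kcal/mol for the barrier in electronic energy came out 2.0 kcal/mol too low. We move on to the end of the profile. Counted from the start, the final form is 6.0 kcal/mol higher in electronic energy. For end minus start in electronic energy the guess, 6.0 kcal/mol, equals what was computed. The profile also carries a barrier of 17.0 kcal/mol in electronic energy for the way back. In the last column we write down 24.3 kcal/mol as the free energy of activation at 298 K and one atmosphere (low modes treated after Grimme). The correction enters the electronic energy only, and the thermal terms are the potential's own. In free energy at 298 K the end lies at 9.8 kcal/mol against the start.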